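`CC(C)(C)[S@@:7](=[O:1])[S:5][CH2:8]c1ccc(F)cc1`

A tert-butyl group sits on S7 and a para-fluorophenyl group sits on C8 in the step `CC(C)(C)[S@@:7](=[O:1])[S:5][CH2:8]c1ccc(F)cc1>>CC(C)(C)[S:7][OH:1].Fc1ccc([CH:8]=[S:5])cc1`. The step drawn here, read from left to right, is a syn elimination of a thiosulfinate over five centres, giving a thiocarbonyl compound and a sulfenic acid.

What else do the reacting atoms of the reactant `CC(C)(C)[S@@:7](=[O:1])[S:5][CH2:8]c1ccc(F)cc1` carry? S7 holds O1 by a double bond and S5 by a single bond, and the drawing fixes the configuration at S7. S5 stands between S7 and C8, with a single bond to each. C8 is a methylene carbon: beside its aryl group it bears H8 and a second hydrogen.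

Which hydrogen changes partner, and where does it end up? H8 is the one of the two on C8 that moves. The H8-C8 bond breaks, the H8-O1 bond forms, and the hydrogen passes from carbon to oxygen.

Which bond parts the molecule? The S5-S7 bond, the one link between the two sulfur atoms, breaks, so the reactant comes apart into two molecules.

What is new in those two molecules? In `CC(C)(C)[S:7][OH:1]`, the sulfenic acid, S7-O1 drops to a single bond and O1 now bears the former H8. In `Fc1ccc([CH:8]=[S:5])cc1`, the thiocarbonyl compound, C8-S5 rises to a double bond and C8 keeps one hydrogen beside its aryl group.

What shape do the reacting atoms take at the saddle point? There O1, S7, S5, C8 and H8 form a ring of five atoms.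

Gas phase, electronic energies, barriers from the reactant at its lowest located minimum; the geometries come from B3LYP-D3(BJ)/def2-SVP. +0.6 kcal/mol: by so much this step's barrier moves from B3LYP/def2-SVP, 14.3 kcal/mol, to B3LYP-D3(BJ)/def2-SVP, 14.9 kcal/mol. In its class 96 steps are computed alike, median move +0.7 kcal/mol; eight of ten of those steps lie between +0.1 kcal/mol and +1.9 kcal/mol: this step lies inside that span. The median move of the class, +0.7 kcal/mol, falls short of the allowance in size, so the allowance weighs more; what carries over to a next step computed alike is the barrier at B3LYP/def2-SVP plus the class's median, with an allowance of 1.2 kcal/mol, as an estimate of the barrier at B3LYP-D3(BJ)/def2-SVP: it held in eight of ten or more of these steps. Left as they are, this step's two barriers are 0.6 kcal/mol apart; counting the median in, the sum is 15.0 kcal/mol, the distance 0.1 kcal/mol: within the allowance. The 96 steps counted include this step. A basis as small as def2-SVP describes oxidised sulfur poorly. This step's barrier is better taken from ωB97M-V/def2-TZVP, which on the same geometries gives 25.1 kcal/mol.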